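`C=[C:5]([C:3]#[C:2]OC)[OH:7]`

A: Start with the bonds. O7-C3 forms and C5-O7 breaks, so the hydroxyl group moves from C5 to the neighbouring carbon C3. The starting molecule is `C=[C:5]([C:3]#[C:2]OC)[OH:7]`, where C5 carries the hydroxyl group and a terminal methylene group, and C3 is joined to C2 by a triple bond.

B: And what stands at the other end?

A: `C=[C:5]=[C:3](/[C-:2]=[O+]\C)[OH:7]`. C5 is now the middle carbon of an allene, so C5-C3 rises to a double bond. C2-C3 drops to a single bond, and the bond from C2 to the methoxy oxygen rises to a double bond. As drawn, C2 bears a negative formal charge and the methoxy oxygen next to it a positive one.

B: Which atoms make up the ring at the saddle point?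

A: Three of the four labelled atoms form it. With O7 passing between two bonded carbons, these are C3, C5 and O7. C2 stays outside, and the bond C2-C3 changes there.

B: A neutral molecule goes over into one drawn with separated charges. How high is the barrier, and what does the product cost?

A: The convention comes in front of any energy: barriers are counted from the minimum at the reactant end of the path; unless something else is named they are given in electronic energy, in the gas phase, at B3LYP-D3(BJ)/def2-SVP. The saddle point and both minima were optimised at that level, and there the step has a barrier in electronic energy above the minimum at the reactant end of the path at B3LYP-D3(BJ)/def2-SVP in the gas phase that comes to 87.4 kcal/mol.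

B: And the two minima against each other?

A: For them the calculation finds a reaction energy of 37.2 kcal/mol in electronic energy between the minima at the two ends of the path at B3LYP-D3(BJ)/def2-SVP in the gas phase.

B: All of that is one level's answer. What do single points on the same structures say? Take the nearest name to begin with.

A: That single point yields a barrier in electronic energy above the minimum at the reactant end of the path at B3LYP/def2-SVP//B3LYP-D3(BJ)/def2-SVP in the gas phase that comes to 88.3 kcal/mol. Set against the geometry's own level, in electronic energy in the gas phase, the change from B3LYP-D3(BJ)/def2-SVP to B3LYP/def2-SVP//B3LYP-D3(BJ)/def2-SVP moves the barrier, counted from the minimum at the reactant end of the path, by 1.0 kcal/mol, which counts as about the same.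

B: Its reaction energy?

A: The computed value is a reaction energy of 38.7 kcal/mol in electronic energy between the minima at the two ends of the path at B3LYP/def2-SVP//B3LYP-D3(BJ)/def2-SVP in the gas phase.

B: Then the remaining level, with the other name and the other basis set. What is the barrier there?

A: On the same structures the step shows a barrier in electronic energy above the minimum at the reactant end of the path at M06-2X/def2-TZVP//B3LYP-D3(BJ)/def2-SVP in the gas phase that comes to 92.3 kcal/mol. For the product end it comes out as a reaction energy of 40.3 kcal/mol in electronic energy between the minima at the two ends of the path at M06-2X/def2-TZVP//B3LYP-D3(BJ)/def2-SVP in the gas phase.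

B: And the shift of the barrier against the geometry's own level?

A: Here, in electronic energy in the gas phase, the change from B3LYP-D3(BJ)/def2-SVP to M06-2X/def2-TZVP//B3LYP-D3(BJ)/def2-SVP raises the barrier, counted from the minimum at the reactant end of the path, by 5.0 kcal/mol.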